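Nitro member: `C/[N:2]=[CH:1]/[C:9]([N+](=O)[O-])=[CH:6]\[O:7][C:8](C)=O>>C[N:2](/[CH:1]=[C:9](/[N+](=O)[O-])[CH:6]=[O:7])[C:8](C)=O`

Methoxy member: `CO[C:9](/[CH:1]=[N:2]/C)=[CH:6]/[O:7][C:8](C)=O>>CO/[C:9](=[CH:1]/[N:2](C)[C:8](C)=O)[CH:6]=[O:7]`

Read from left to right, both reactions drawn here are of one class: each is a 1,5-shift of an acyl group from oxygen to nitrogen.

One group separates the two reactants: the nitro member carries a nitro group on C9, and the methoxy member carries a methoxy group there. The rest of the drawing is shared. Each reactant is built on an open chain of five atoms: N2, C1, C9, C6 and O7. N2 is an imine nitrogen with a methyl group, double-bonded to C1. C1 is joined to C9, and C9 is double-bonded to C6. C6 bears O7, the oxygen of an enol acetate, whose acetyl carbon is C8. In both members N2-C8 forms and O7-C8 breaks. Along the chain, C1-C9 rises to a double bond, C6-O7 rises to a double bond, N2-C1 drops to a single bond and C9-C6 drops to a single bond. The changed group sits on the middle atom of the chain, with C1 between C9 and N2 and C6 between C9 and O7. C9 has no share in the bond that forms or the bond that breaks. Each product is an amide at N2, with methyl and acetyl on that nitrogen, and an aldehyde at C6.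

A gap is called only where it is larger than 1.0 kcal/mol; both kinds of energy are computed on one set of geometries, optimised at B3LYP-D3(BJ)/def2-SVP, with the harmonic frequencies from there; all barriers here come from one level, B3LYP-D3(BJ)/def2-SVP, in the gas phase; the two barriers have the same kind of zero: the reactant at its lowest located minimum; 298.15 K and 1 atm, ideal gas, are the conditions of the free energies. The barriers in electronic energy are 5.0 kcal/mol for the nitro member and 14.7 kcal/mol for the methoxy member, a gap of 9.7 kcal/mol with the nitro member as the lower. For the nitro member the barrier in free energy is 6.4 kcal/mol, for the methoxy member it is 16.7 kcal/mol; the nitro member's is the lower by 10.3 kcal/mol. From electronic energy to free energy the nitro member's barrier moves by +1.4 kcal/mol and the methoxy member's by +2.0 kcal/mol; the gap, the methoxy member's barrier less the nitro member's, goes from +9.7 kcal/mol to +10.3 kcal/mol: a move of 0.6 kcal/mol. Across 171 counted pairs of 150 reactions in this class, a single barrier moves by a median of 2.2 kcal/mol, the gap of a pair by a median of 0.4 kcal/mol, signs left aside; eight of ten gaps stay within 1.0 kcal/mol; of the 104 pairs whose gap is called in electronic energy, the order in free energy is the same in 93, the reverse in none and too close to call in 11; this pair is one of those counted. With a further pair of the class in view, the gap in electronic energy stands for the gap in free energy, give or take 1.0 kcal/mol in eight cases of ten; a single barrier is another matter: its median move, 2.2 kcal/mol, is at least twice the gap's, 0.4 kcal/mol; what is counted is what the change of the kind of energy does to a pair's gap, not the error of the harmonic treatment. For this pair the gap's move is 0.6 kcal/mol: within the 1.0 kcal/mol that covers eight cases of ten; the pair's order holds: the nitro member has the lower barrier in electronic energy and in free energy.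

How often such an estimate holds was counted on some computed cases of the class; for further cases it may hold less often.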